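Begin with me at the reactant end of the path, before any bond has started to change. The reaction as drawn is `CCO[C:2]1=[C:5](Cl)[C:4](=[O:7])[C:8](=[O:1])[O:6]1>>CCO[C:2]([C:5](Cl)=[C:4]=[O:7])=[O:6].[C-:8]#[O+:1]`. As drawn, from left to right, this step is a loss of carbon monoxide from a furan-2,3-dione to an alpha-oxoketene.

What do you have in front of you on the left? A five-membered ring of four carbons and one oxygen: C2, C5, C4, C8 and O6. Walk round it with me. C2 carries an ethoxy group and is joined by a double bond to C5. C5 carries a chlorine atom. C4 is a carbonyl carbon, double-bonded to O7. C8 is another carbonyl carbon, double-bonded to O1 and single-bonded to the ring oxygen O6. O6 closes the ring by its single bond to C2. You can see that the two carbonyl carbons, C4 and C8, stand side by side in the ring. The ring itself holds no hydrogen; all the hydrogens of the molecule belong to the ethyl chain.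

Which atoms leave? C8 and O1. Look at the two ring neighbours of C8: C4 on one side, O6 on the other. Two bonds break, O6-C8 and C8-C4, and this frees C8 and O1 as carbon monoxide. C8-O1 rises to a triple bond as drawn. What is left of the ring is an open chain running O6, C2, C5, C4, O7.

Does anything new join up? No bond forms between atoms that were apart as drawn. What changes in the chain is the order of bonds that are already there. O6-C2 rises to a double bond, and C2, with its ethoxy group, becomes the carbon of an ester group. C5-C2 drops to a single bond. C4-C5 rises to a double bond, and C4, still double-bonded to O7, becomes the middle carbon of the ketene unit.

And what stands at the reacting atoms? C8 bears nothing beyond O1 and its two ring neighbours. C4, next to it, bears only O7. C2, bonded to O6, bears the ethoxy group. C5 bears the chlorine atom, and in the product it stands between the ester carbon C2 and the ketene carbon C4.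

At B3LYP-D3(BJ)/def2-SVP in the gas phase: electronic energies, counted from the minimum at the reactant end of the path; a bond's progress is the share made of its change in Wiberg bond order between the path's two ends. The barrier comes to 20.8 kcal/mol, the reaction energy to +10.7 kcal/mol. The saddle point has O6-C8 at 2.15 Å (bond order 0.19) and C8-C4 at 2.04 Å (bond order 0.38). There the two breaking bonds have come 68% of their way on the mean; in its class, 158 steps computed alike, the median is 69% and eight of ten lie between 65% and 74%: this step lies inside that span. These steps split at their median reaction energy, +18.8 kcal/mol: the less uphill half has its saddle points at a median of 67%, the other half at 72%: in this class the bonds have come less far at the saddle points of the less uphill steps; this step is of the less uphill half. Its class beside two others computed alike, in the order of their median reaction energies; each gives that median and the median of how far the bonds have come at the saddle points: a 1,3-dipolar cycloaddition of a sulfine (a thiocarbonyl oxide) to an alkyne, 405 steps: -57.5 kcal/mol, 30%; a 1,3-dipolar cycloaddition of an azimine to an alkene, 45 steps: -26.9 kcal/mol, 39%; this step's class, 158 steps: +18.8 kcal/mol, 69%. In 78 of every 100 steps of this step's class the bond that stands in O6-C8's place is further along at the saddle point than the one in C8-C4's, in 0 the other way round; in 22 the two are level or no call can be made; in this step O6-C8 is the further along. On a next step of this step's class allow for 5 points to either side of the class's median: eight of ten or more of its steps lie within that; less far the less uphill that next step is. At the more reliable ωB97M-V/def2-TZVP the median reaction energy for the 1,3-dipolar cycloaddition of a sulfine to an alkyne would be about -50 kcal/mol in place of -57.5 kcal/mol.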